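The forecaster saw the structures, the bonds that change, the level and the medium. It saw no number of the calculation. The reaction as drawn is `[CH:7]#[N+:3][CH2-:2].CCOC[C:5]#[CH:1]>>CCOC[C:5]1=[CH:1][CH:7]=[N:3][CH2:2]1`.

As drawn, from left to right, this step is a 1,3-dipolar cycloaddition of a nitrile ylide to an alkyne.

Partner A is `[CH:7]#[N+:3][CH2-:2]`, which bears C2, N3 and C7, and partner B is `[CH:1]#[C:5]COCC`, which bears C1 and C5.

What can be read off the drawing? Partner A has a positive nitrogen, N3, between C2, which bears the formal negative charge, and C7, which is joined to N3 by a triple bond. Partner B is a terminal alkyne: C1 bears a hydrogen and C5 bears the ethoxymethyl group. Two bonds form, C7-C1 and C2-C5. The product has a five-membered ring. In that ring N3 is doubly bonded to C7, and C1 is doubly bonded to C5.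

What should the step cost? The forecaster pictured partner A as bent and carbene-like at its terminal carbon. It reasoned that partner A should have a small gap between its frontier orbitals. It judged the ether-bearing carbon of partner B to be only mildly perturbed. The forecaster thought partner B close to an unactivated alkyne. From these points it reasoned toward a figure for the barrier above the weakly bound complex.

Where should the transition state lie? The forecaster reasoned that building two sigma bonds would release a great deal of energy. It expected that release to push the transition state toward the reactant side. It concluded that the saddle point should be early.

How should the two new bonds compare? The forecaster reasoned that C2 would be the most nucleophilic and most carbene-like centre of partner A, but this was a mistake: the carbene-like centre is the nitrile carbon, C7, which is probably also the more nucleophilic end. It expected the bond from C2 to the substituted carbon C5 to be the shorter of the two at the transition state. It expected C7-C1, at the terminal carbon, to be the longer one.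

The calculation comes next. The level is ωB97M-V/def2-TZVP//B3LYP-D3(BJ)/def2-SVP in the gas phase and the energies are given in electronic energy, unless something else is named; a barrier is counted from the complex of the two partners.

How high is the climb? The calculation gives an 11.3 kcal/mol barrier in electronic energy above the complex of the two partners at ωB97M-V/def2-TZVP//B3LYP-D3(BJ)/def2-SVP in the gas phase. The blind forecast of 8.0 kcal/mol for the barrier in electronic energy above the complex of the two partners at ωB97M-V/def2-TZVP//B3LYP-D3(BJ)/def2-SVP in the gas phase lies 3.3 kcal/mol under the calculated value.

What separates the two ends of the path? Between them stands a reaction energy of -92.7 kcal/mol in electronic energy between the minima at the two ends of the path at ωB97M-V/def2-TZVP//B3LYP-D3(BJ)/def2-SVP in the gas phase.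

Which pairing of frontier orbitals lies closer? The gap from the HOMO of partner B to the LUMO of partner A at B3LYP-D3(BJ)/def2-SVP, 6.8 eV, is larger than the gap from the HOMO of partner A to the LUMO of partner B at B3LYP-D3(BJ)/def2-SVP, 6.4 eV.

What kind of point is the saddle, and how many stages does the path have? The optimised structure has a single imaginary frequency of 386i cm-1. The path runs in one stage.

Where do the two new bonds stand at that point? The optimised geometry has a C7-C1 distance of 2.41 Å at the transition state. The forecast of 2.55 Å for C7-C1 is 0.14 Å longer than the calculated value and counts as a hit. The other new bond has a C2-C5 distance of 2.51 Å. The forecast of 2.25 Å for C2-C5 is 0.26 Å shorter than the calculated value. Side by side, C2-C5 at the transition state, 2.51 Å, is longer than C7-C1, 2.41 Å. The forecast that C2-C5 would be the shorter bond does not hold. The product end of the path has a C7-C1 distance of 1.47 Å at the product end of the path and a C2-C5 distance of 1.51 Å.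

How do the two bonds share the motion across the saddle? C7-C1 makes up 56% of the stretching of the two forming bonds in the imaginary mode, and C2-C5 makes up 44% of the stretching of the two forming bonds in the imaginary mode.

By bond order is meant the Wiberg bond order in the IAO basis, by charge the IAO charge, at B3LYP-D3(BJ)/def2-SVP. What of the charges on the two carbons of the new bond C7-C1? The reactant end of the path has C7 with a charge of -0.22 e at the reactant end of the path, and the transition state has C7 with a charge of -0.11 e at the transition state. For the other carbon, the reactant end of the path has C1 with a charge of -0.22 e at the reactant end of the path, and the transition state has C1 with a charge of -0.23 e at the transition state.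

The last question is how far the bonds have come at the saddle point. The computed structure has a C7-C1 bond order of 0.23 and a C2-C5 bond order of 0.20. Within the two partners it has a C1-C5 bond order of 2.63 and an N3-C2 bond order of 1.48. C7-C1 stands at 20% of its change in bond order, and C2-C5 stands at 19% of its change in bond order. C7-C1 and C2-C5 are about equally far along at the transition state, with a synchronicity of 0.99 at the transition state. On average the two forming bonds stand at 20% of their change in bond order at the transition state. The blind forecast that the transition state would be early holds: the saddle point is early.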